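`O=[c:8]1[o:3][c:7](-c2ccccc2Cl)[n:9][s:4]1>>O=[C:8]=[O:3].Clc1ccccc1[C:7]#[N+:9][S-:4]`

`COC(=O)c1ccc(-[c:7]2[n:9][s:4][c:8](=O)[o:3]2)cc1>>COC(=O)c1ccc([C:7]#[N+:9][S-:4])cc1.O=[C:8]=[O:3]`

The two reactions drawn here belong to one class: read from left to right, each is a loss of carbon dioxide from a 1,3,4-oxathiazol-2-one to a nitrile sulfide.

Both reactions start from the same five-membered ring and do the same thing to it. Going round the ring, O3 is joined to C7, C7 to N9, N9 to S4, S4 to C8, and C8 back to O3. C8 also carries a carbonyl oxygen outside the ring, and C7 is drawn with a double bond to N9. In the 2-chlorophenyl member and in the 4-(methoxycarbonyl)phenyl member alike, two ring bonds break, C7-O3 and S4-C8, and no new bond forms between atoms that were apart. The ring comes apart into two molecules. One is carbon dioxide, made up of C8, O3 and the carbonyl oxygen, and C8-O3 rises to a double bond in it. The other is the nitrile sulfide, with C7 bonded to N9 and N9 bonded to S4. C7-N9 is drawn there as a triple bond, N9 carries a formal plus charge and S4 a formal minus charge.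

The one thing that differs is the aryl group on C7. It sits directly on a reacting atom, at one end of the C7-O3 bond, and it stays on C7 in the nitrile sulfide. In the 2-chlorophenyl member it is a benzene ring with chlorine on the carbon next to the one attached to C7. In the 4-(methoxycarbonyl)phenyl member it is a benzene ring with a methyl ester on the carbon opposite the one attached to C7.

No lower barrier is named where the two lie within 1.0 kcal/mol; the two barriers have the same kind of zero: the reactant at its lowest located minimum; every barrier below is an electronic energy at B3LYP-D3(BJ)/def2-SVP; no structure is optimised anew in the solvent model: the geometries are the gas-phase ones.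

The 2-chlorophenyl member's barrier stands at 31.0 kcal/mol and the 4-(methoxycarbonyl)phenyl member's at 34.1 kcal/mol in the gas phase: the 2-chlorophenyl member has the lower barrier, by 3.1 kcal/mol.

In a conductor-like polarizable continuum model of acetonitrile the calculation gives 30.4 kcal/mol for the 2-chlorophenyl member and 33.4 kcal/mol for the 4-(methoxycarbonyl)phenyl member; the gap is 3.0 kcal/mol, and the lower barrier is the 2-chlorophenyl member's.

The 2-chlorophenyl member's barrier moves by -0.6 kcal/mol from the gas phase to the conductor-like model of acetonitrile, the 4-(methoxycarbonyl)phenyl member's by -0.7 kcal/mol; taken as the 4-(methoxycarbonyl)phenyl member's barrier less the 2-chlorophenyl member's, the gap is +3.1 kcal/mol in the gas phase and +3.0 kcal/mol in the conductor-like model of acetonitrile, a move of 0.1 kcal/mol.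

Among 189 counted pairs that 157 reactions of the class form, by size, the median move is 1.1 kcal/mol for a barrier and 0.5 kcal/mol for a gap, and eight gaps of ten move by 1.3 kcal/mol or less; among the 73 pairs with a called gap in the gas phase the order is the same in the conductor-like model of acetonitrile for 51, the other way round for none and too close to call for 22; this pair is among those counted.

As for a further pair of this class, the gap in the conductor-like model of acetonitrile is estimated as the gap in the gas phase, plus or minus 1.3 kcal/mol in eight cases of ten; a single barrier is another matter: its median move, 1.1 kcal/mol, is at least twice the gap's, 0.5 kcal/mol; how true the continuum model is lies outside these numbers.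

This pair's gap moves by 0.1 kcal/mol, within the allowance of 1.3 kcal/mol; the pair's order holds: the 2-chlorophenyl member has the lower barrier in the gas phase and in the conductor-like model of acetonitrile.

How often such an estimate holds was counted on some computed cases of the class; for further cases it may hold less often.

Outside that comparison, on the same geometries, the more reliable ωB97M-V/def2-TZVP gives gas-phase barriers of 38.3 kcal/mol for the 2-chlorophenyl member and 42.1 kcal/mol for the 4-(methoxycarbonyl)phenyl member.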